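`CO[C:5]1=[CH:6]C[CH:7]=[CH:2]1.N#C[C:8]#[CH:4]`

Which bonds change when the methoxy-bearing ring meets the cyano-bearing alkyne, and what does the calculation make of the barrier?

The ring of atoms in which the bonds change is the place to start: at the saddle point six atoms stand in it, C6, C5, C2, C7, C8 and C4, and they come from this reaction: `CO[C:5]1=[CH:6]C[CH:7]=[CH:2]1.N#C[C:8]#[CH:4]>>CO[C:5]1=[CH:2][C@H:7]2C[C@@H:6]1[CH:4]=[C:8]2C#N`. As drawn, from left to right, this step is a Diels-Alder reaction with an alkyne as the dienophile.

Take the diene `CO[C:5]1=[CH:6]C[CH:7]=[CH:2]1` as drawn. It is a five-membered carbon ring with a methoxy group on C5. Its two double bonds are C6-C5 and C2-C7, and a single bond joins C5 to C2. C6 and C7 are the two ends of the diene; each bears one hydrogen, and an unlabelled methylene carbon links them and closes the ring. C2 also bears one hydrogen, so the methoxy group stands on an inner carbon of the diene, next to the end C6.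

The dienophile `[CH:4]#[C:8]C#N` is a terminal alkyne. C4 bears one hydrogen, C8 bears a cyano group, and C4-C8 is the triple bond.

In this step C6 pairs with C4, and C7 pairs with C8. Two bonds form, C6-C4 and C7-C8. C6-C5 drops to a single bond, and so does C2-C7. C5-C2 rises to a double bond, and C4-C8 drops to a double bond.

The product `CO[C:5]1=[CH:2][C@H:7]2C[C@@H:6]1[CH:4]=[C:8]2C#N` is bicyclic: the methylene carbon now bridges C6 and C7, each still bearing one hydrogen, while C5 keeps the methoxy group and C8 keeps the cyano group.

In this class two molecules meet at the saddle point; level, geometries and harmonic frequencies: B3LYP-D3(BJ)/def2-SVP, gas phase; both barriers count from the separated molecules. The energy that vibrations keep at absolute zero, the zero-point energy, differs between starting point and saddle point: that difference is added. In electronic energy 9.2 kcal/mol, with zero-point energy 10.4 kcal/mol: this reaction's correction comes to +1.2 kcal/mol. 78 reactions of the class are counted: their median correction is +1.0 kcal/mol, and four of five run from +0.6 kcal/mol to +1.2 kcal/mol. A margin of 0.4 kcal/mol around the electronic barrier plus 1.0 kcal/mol took in at least four in five of these reactions: keep it for a further reaction. 9.2 kcal/mol plus 1.0 kcal/mol makes 10.2 kcal/mol; computed: 10.4 kcal/mol; the gap, 0.2 kcal/mol, lies inside the margin. With the geometries unchanged, a better level, ωB97M-V/def2-TZVP, gives this step an electronic barrier of 16.3 kcal/mol.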